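The forecaster in this case could see the structures at both ends, the bonds that change, the level, the medium and the question asked; it could see no number of the calculation. The step under discussion is `OC[C:5](COC/[CH:8]=[CH:3]/[CH:7]=[CH2:2])=[CH2:1]>>OC[C@:5]12COC[C@@H:8]1[CH:3]=[CH:7][CH2:2][CH2:1]2`. The step drawn here, read from left to right, is an intramolecular Diels-Alder reaction. In the reactant `[CH2:2]=[CH:7]/[CH:3]=[CH:8]/COC[C:5](=[CH2:1])CO`, the chain C8, C3, C7, C2 carries two double bonds, C3-C8 and C2-C7, and another double bond joins C1 to C5. C5 also bears a hydroxymethyl group and a methylene that leads through the ether oxygen and a further methylene to C8. Two bonds form, C2-C1 and C8-C5. C3-C8, C2-C7 and C1-C5 each drop to a single bond, and C7-C3 rises to a double bond. The product `OC[C@@]12CCC=C[C@H]1COC2` is a bicycle in which a six-membered carbocycle shares one bond with a five-membered ring holding the ether oxygen. The path under study has a trans ring fusion at its saddle point.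

The forecaster reasoned that neither partner carried an activating group. It expected a barrier in the range of an unactivated thermal reaction. The forecaster thought the tether would remove the entropic cost but add a penalty of its own, and it judged the trans arrangement on so short a tether to be costlier than the cis one. The forecaster concluded that the barrier would lie somewhat above a typical intramolecular case. The two forming bonds were expected to be unequal. The forecaster reasoned that the quaternary centre at C5 would on its own lengthen C8-C5. The forecaster thought the tether would outweigh this by holding C8 and C5 close, which would leave C8-C5 somewhat shorter than C2-C1. The forecaster pictured the transition state roughly midway along the path.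

Along the computed route, the path has a single stage. The saddle point has a C2-C1 distance of 2.28 Å at the transition state. The forecast of 2.30 Å for C2-C1 came out 0.02 Å too long, which counts as a hit. The optimised structure also has a C8-C5 distance of 2.25 Å. The forecast of 2.20 Å for C8-C5 came out 0.05 Å too short, which counts as a hit. For comparison, the new bonds end with a C2-C1 distance of 1.55 Å at the product end of the path and a C8-C5 distance of 1.55 Å.

Next comes the height of the climb. What follows is electronic energy with zero-point energy at ωB97M-V/def2-TZVP on geometries from B3LYP-D3(BJ)/def2-SVP in the gas phase, with each barrier counted from the minimum at the reactant end of the path, wherever nothing else is named. The barrier in electronic energy with zero-point energy above the minimum at the reactant end of the path in the gas phase, always with the saddle point and the minima on both sides as optimised at B3LYP-D3(BJ)/def2-SVP, comes to 17.8 kcal/mol at B3LYP-D3(BJ)/def2-SVP, 22.7 kcal/mol at B3LYP/6-31G(d), 20.7 kcal/mol at M06-2X/def2-TZVP, 23.7 kcal/mol at ωB97X-D/def2-TZVP and 21.8 kcal/mol at ωB97M-V/def2-TZVP. The blind forecast of 27.0 kcal/mol for the barrier in electronic energy with zero-point energy above the minimum at the reactant end of the path at ωB97M-V/def2-TZVP//B3LYP-D3(BJ)/def2-SVP in the gas phase came out 5.2 kcal/mol too high. The path ends at the product, with a reaction energy of -33.6 kcal/mol at ωB97M-V/def2-TZVP//B3LYP-D3(BJ)/def2-SVP in the gas phase, in electronic energy with zero-point energy, between the minima at the two ends of the path. Two continuum media give a further view of the climb. The barrier, counted from the reactant at its lowest located minimum, moves by 0.1 kcal/mol on the way from the gas phase into the SMD (solvation model based on density) continuum model of toluene, at B3LYP-D3(BJ)/def2-SVP, in electronic energy: the two values count as about the same. The barrier, counted from the reactant at its lowest located minimum, moves by 0.3 kcal/mol on the way from the gas phase into the SMD (solvation model based on density) continuum model of acetonitrile, at B3LYP-D3(BJ)/def2-SVP, in electronic energy: the two values count as about the same.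

The remaining question is where along the path the saddle point stands. By bond order is meant the Wiberg bond order in the IAO basis, by charge the IAO charge, at B3LYP-D3(BJ)/def2-SVP. The saddle point carries a bond order of 1.52 for C2-C7 at the transition state, a bond order of 1.49 for C3-C8 and a bond order of 1.50 for C1-C5. In the same structure, the bond that ends double has a bond order of 1.36 for C7-C3. Of the new bonds, the bond order of C8-C5 at the transition state, 0.31, is smaller than that of C2-C1, 0.37. C2-C1 has covered 37% of the way to its product bond order at the transition state, and C8-C5 has covered 32% of the way to its product bond order. By this measure, C2-C1 and C8-C5 are about equally far along at the transition state. On average the two forming bonds stand at 35% of their change in bond order at the transition state. The blind forecast that the transition state would be central does not hold: this is an early transition state.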